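`COc1cccc([N+:8]([BH3-:5])=[C:6](C)C)c1`

We have one bond to make and one to break: H5-C6 forms and B5-H5 breaks. Here is the reaction as drawn, with labels on the reacting atoms: `COc1cccc([N+:8]([BH3-:5])=[C:6](C)C)c1>>COc1cccc([N:8]([BH2:5])[CH:6](C)C)c1`. As drawn, from left to right, this step is a hydride shift from boron to carbon in the Lewis adduct of a borane and an imine. The step starts from the Lewis adduct of the borane and the imine, and the B-N bond stays; this calculation treats that adduct alone, in the gas phase.

Let us read the left side slowly, atom by atom. B5 carries three hydrogens, H5 among them, and a formal negative charge. N8 carries a formal positive charge and is bonded to three neighbours: B5, C6 and the aromatic ring, which has a methoxy group in the meta position. C6 is joined to N8 by a double bond and carries two methyl groups.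

Now the right side. The former H5 stands on C6, B5 keeps two hydrogens, and neither B5 nor N8 has a formal charge any more. C6-N8 drops to a single bond. C6 now has four single bonds: to N8, to the former H5 and to the two methyl groups. So H5 goes from one neighbour of N8 to another neighbour of N8. The aromatic ring and its methoxy group are drawn alike on both sides.

Two things stay open on the board: what the passage of H5 costs, and where along the way the saddle point stands. In the corner of the board we note that energies are given in electronic energy at B3LYP-D3(BJ)/def2-SVP in the gas phase, unless something else is named, and a barrier is counted from the minimum at the reactant end of the path. We note too that bond orders are Wiberg bond orders in the IAO basis.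

With those two notes in place we turn to H5 itself. How high is the barrier for its passage from B5 to C6? The calculation finds a 25.7 kcal/mol barrier in electronic energy above the minimum at the reactant end of the path at B3LYP-D3(BJ)/def2-SVP in the gas phase. Beside it stands a 25.5 kcal/mol barrier in electronic energy above the minimum at the reactant end of the path at ωB97M-V/def2-TZVP//B3LYP-D3(BJ)/def2-SVP in the gas phase.

Where on the way from B5 to C6 does the transition state lie? The transition state lies at 12% of the stretch of the path in which the bonds change. How far have the bond changes come at that point? Judged by how far the bond changes have come at the transition state, 12% on average (under 40% early, over 60% late), the transition state is early; the per cent of the stretch says where it lies on the way, which is another measure. As for the course of the path, the path runs in two stages through a single transition state, with no minimum between them.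

We keep our eyes on H5, with B5 on one side and C6 on the other: at 23% of the stretch of the path in which the bonds change the electronic energy at B3LYP-D3(BJ)/def2-SVP in the gas phase is 24.6 kcal/mol above the minimum at the reactant end of the path, with H5-C6 at 1.72 Å (bond order 0.21), B5-H5 at 1.29 Å (0.67). Next along the path we look at the same atoms once more: at 75% of that stretch the energy is 8.4 kcal/mol, with H5-C6 at 1.14 Å (bond order 0.79), B5-H5 at 1.75 Å (0.12). The point at 75% of that stretch is not the path's end: its energy stands 32.0 kcal/mol above the minimum at the product end of the path. The step as a whole comes to a -23.6 kcal/mol reaction energy in electronic energy between the minima at the two ends of the path at B3LYP-D3(BJ)/def2-SVP in the gas phase.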